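Question: when `O=C=C(Cl)Cl` and `COC(=O)CC#CC(F)(F)F` join into a ring, which alkyne carbon bonds to the carbonyl carbon, and what goes with the barrier of each orientation?

The labels on the ketene read `O=[C:3]=[C:2](Cl)Cl`. C3 carries the oxygen of the carbonyl group and nothing else besides C2, while C2 carries two chlorine atoms. The labels on the alkyne read `COC(=O)C[C:7]#[C:1]C(F)(F)F`. The triple bond joins C7 and C1. C1 bears the trifluoromethyl group, and C7 bears a methylene group that leads on to the methyl ester group. Each alkyne carbon thus has one substituent, and the two substituents differ, so the two ways of pairing the four carbons give different products.

The heavier-group carbon to carbonyl carbon path is drawn as `O=[C:3]=[C:2](Cl)Cl.COC(=O)C[C:7]#[C:1]C(F)(F)F>>COC(=O)C[C:7]1=[C:1](C(F)(F)F)[C:2](Cl)(Cl)[C:3]1=O`. Here C2-C1 forms and C3-C7 forms. The lighter-group carbon to carbonyl carbon path is drawn as `O=[C:3]=[C:2](Cl)Cl.COC(=O)C[C:7]#[C:1]C(F)(F)F>>COC(=O)C[C:7]1=[C:1](C(F)(F)F)[C:3](=O)[C:2]1(Cl)Cl`. Here C2-C7 forms and C3-C1 forms. On both paths C2-C3 drops to a single bond and C7-C1 drops to a double bond. Each product, `COC(=O)CC1=C(C(F)(F)F)C(Cl)(Cl)C1=O` or `COC(=O)CC1=C(C(F)(F)F)C(=O)C1(Cl)Cl`, holds a four-membered ring with a ketone in it. The two products differ in whether the ketone carbon or the dichlorinated carbon stands next to the carbon bearing the trifluoromethyl group.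

Three questions are open. How far has each new bond come at its transition state? How high is each barrier above the common zero? Which charges differ between the two transition states?

For the description of the bonds and atoms, bond orders are Wiberg bond orders in the IAO basis and charges are IAO charges, at B3LYP-D3(BJ)/def2-SVP. The optimised structure on the one path has 2.82 Å for C2-C1 and 1.74 Å for C3-C7 at the transition state of the heavier-group carbon to carbonyl carbon path. At the transition state of the heavier-group carbon to carbonyl carbon path, C2-C1 is less advanced than C3-C7. The optimised structure on the other path has 2.90 Å for C2-C7 and 1.88 Å for C3-C1 at the transition state of the lighter-group carbon to carbonyl carbon path. At the transition state of the lighter-group carbon to carbonyl carbon path, C2-C7 is less advanced than C3-C1. As for the place of these structures along the paths, the transition state is early in both paths.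

Now for the energies: what follows is electronic energy at ωB97M-V/def2-TZVP on geometries from B3LYP-D3(BJ)/def2-SVP in the gas phase, with each barrier counted from the separated molecules, wherever nothing else is named. Going from the heavier-group carbon to carbonyl carbon path to the lighter-group carbon to carbonyl carbon path lowers the barrier in electronic energy above the separated molecules at ωB97M-V/def2-TZVP//B3LYP-D3(BJ)/def2-SVP in the gas phase by 6.2 kcal/mol, from 22.9 kcal/mol to 16.7 kcal/mol. On that gap, the lighter-group carbon to carbonyl carbon path is favoured over the heavier-group carbon to carbonyl carbon path, of the paths computed. The geometry's functional gives a second pair of barriers: the barrier in electronic energy above the separated molecules at B3LYP-D3(BJ)/def2-SVP in the gas phase on the heavier-group carbon to carbonyl carbon path, 13.4 kcal/mol, is higher than that on the lighter-group carbon to carbonyl carbon path, 8.9 kcal/mol. For the two products, the reaction energy in electronic energy between the separate, relaxed molecules of the two sides at ωB97M-V/def2-TZVP//B3LYP-D3(BJ)/def2-SVP in the gas phase on the lighter-group carbon to carbonyl carbon path, -58.8 kcal/mol, is lower than that on the heavier-group carbon to carbonyl carbon path, -57.0 kcal/mol.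

The charges come next, starting at the carbonyl carbon, where the charge on C3 at the transition state of the heavier-group carbon to carbonyl carbon path, 0.32 e, and that at the transition state of the lighter-group carbon to carbonyl carbon path, 0.32 e, are about the same. The alkyne carbons carry C7 with a charge of 0.05 e at the transition state of the heavier-group carbon to carbonyl carbon path and C1 with a charge of -0.01 e. On the other path they carry C7 with a charge of 0.14 e at the transition state of the lighter-group carbon to carbonyl carbon path and C1 with a charge of -0.09 e. At the dichlorinated carbon, the charge on C2 at the transition state of the lighter-group carbon to carbonyl carbon path, -0.22 e, is more negative than that at the transition state of the heavier-group carbon to carbonyl carbon path, -0.17 e.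

Does the charge on C2 at the transition state go along with the barrier here?

In this pair the lower barrier in electronic energy above the separated molecules at ωB97M-V/def2-TZVP//B3LYP-D3(BJ)/def2-SVP in the gas phase goes with the more negative charge on C2 at the transition state.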